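`COC(=O)C[C:3]1=[C:6](Cl)[CH2:9][O:5][C:1](=O)[CH2:4]1>>COC(=O)C[C:3]([C:6](Cl)=[CH2:9])=[CH2:4].O=[C:1]=[O:5]`

`CO[C:3]1=[C:6](Cl)[CH2:9][O:5][C:1](=O)[CH2:4]1>>CO[C:3]([C:6](Cl)=[CH2:9])=[CH2:4].O=[C:1]=[O:5]`

The two reactions shown share their class: either one, taken from left to right as drawn, is a retro-hetero-Diels-Alder loss of carbon dioxide from a 3,6-dihydro-2-pyranone to a diene.

Same in both the (methoxycarbonyl)methyl member and the methoxy member: the left-hand side is one molecule, a six-membered ring of C3, C6, C9, O5, C1 and C4, with chlorine on C6 and a carbonyl oxygen on C1. The right-hand side is two molecules: an open-chain diene running C4, C3, C6, C9, and carbon dioxide, made of C1, O5 and that carbonyl oxygen. Two bonds break, C4-C1 and C9-O5, so the ring is cut in two places. Nothing new joins atoms that stood apart on the left. Note the changes in the bonds that remain: C4-C3 rises to a double bond, C6-C9 rises to a double bond, O5-C1 rises to a double bond, and C3-C6 drops to a single bond.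

The one group changed stands on C3, on both sides. The (methoxycarbonyl)methyl member has it attached through a methylene carbon, with the ester carbon one atom out from there; the methoxy member has it attached through oxygen. C3 is itself an atom whose bonds change, so the group sits directly on such an atom, next to C4 and C6, with C1 and C9 one atom along from those.

The four numbers rest on the structures optimised at B3LYP-D3(BJ)/def2-SVP; a difference of 1.0 kcal/mol or less is too close to call; above that, the lower reaction energy is the more negative or less positive one; only the level changes; the reaction energies stay electronic and in the gas phase; a reaction energy is, for both members, the difference between the separate, relaxed molecules of the two sides, left-hand side subtracted from right-hand side.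

At M06-2X/def2-TZVP, 2.9 kcal/mol is computed as the reaction energy of the (methoxycarbonyl)methyl member, -3.2 kcal/mol as that of the methoxy member: the methoxy member is lower in reaction energy by 6.1 kcal/mol.

At ωB97M-V/def2-TZVP the (methoxycarbonyl)methyl member shows a reaction energy of 3.2 kcal/mol, the methoxy member one of -3.0 kcal/mol; the difference comes to 6.2 kcal/mol, and the lower value belongs to the methoxy member.

Subtracting the (methoxycarbonyl)methyl member's reaction energy from the methoxy member's gives the energy of a formal exchange: the methoxy member's reaction forwards, the (methoxycarbonyl)methyl member's backwards.

The shifts from M06-2X/def2-TZVP to ωB97M-V/def2-TZVP are +0.3 kcal/mol (the (methoxycarbonyl)methyl member) and +0.2 kcal/mol (the methoxy member): the difference goes from -6.1 kcal/mol to -6.2 kcal/mol, a change of 0.1 kcal/mol.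

The count for this class covers 388 pairs built from 307 reactions: a pair's difference changes by a median of 0.3 kcal/mol, against 0.3 kcal/mol for a reaction energy alone, both as sizes; in eight pairs out of ten the change is 0.6 kcal/mol or less; a lower member is named at M06-2X/def2-TZVP in 273 pairs; at ωB97M-V/def2-TZVP that member stays lower in 256, gives way in none, and the call is too close in 17; this pair was itself counted for the class.

Looking ahead to the next pair of this class, carry the difference at M06-2X/def2-TZVP over unchanged; eight times out of ten the difference at ωB97M-V/def2-TZVP lies within 0.6 kcal/mol of that; of the 273 ranked pairs the ranking survives in 256; in this class one reaction energy alone shifts no more than a difference changes: 0.3 kcal/mol against 0.3 kcal/mol in the median; the 0.6 kcal/mol reflects how the differences scatter, not how accurate either level is.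

Held against that rule, this pair's difference changes by 0.1 kcal/mol, within the rule's 0.6 kcal/mol; the methoxy member stays the lower member, at M06-2X/def2-TZVP and at ωB97M-V/def2-TZVP.

How often such an estimate holds was counted on some computed cases of the class; for further cases it may hold less often.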